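Drawn as `C[B:9](C)[C@H:4]1[CH:3]=[CH:8][CH:6]=[C:5]1c1ccc(Br)cc1`, the molecule has a ring of five carbons: C4, C3, C8, C6 and C5. C4 carries B9 of a dimethylboryl group and one hydrogen; it is the one saturated carbon of the ring. C3 and C5 are its two ring neighbours. C3 bears a hydrogen and is double-bonded to C8, while C5 bears the bromophenyl group and is double-bonded to C6. C8 and C6 are joined by a single bond, and each carries a hydrogen. Boron can move from C4 to either neighbour, and the two rival paths differ in that one choice. Both paths break B9-C4 and give boron a new bond to a ring neighbour of C4.

The shift away from the group is drawn as `C[B:9](C)[C@H:4]1[CH:3]=[CH:8][CH:6]=[C:5]1c1ccc(Br)cc1>>C[B:9](C)[C@@H:3]1[CH:4]=[C:5](c2ccc(Br)cc2)[CH:6]=[CH:8]1`. On this path B9-C3 forms and B9-C4 breaks, C4-C5 rises to a double bond, C8-C6 rises to a double bond, C3-C8 drops to a single bond and C6-C5 drops to a single bond. The product `C[B:9](C)[C@H:3]1[CH:8]=[CH:6][C:5](c2ccc(Br)cc2)=[CH:4]1` has boron on C3 and keeps the bromophenyl group on a double-bonded carbon. The shift onto the substituted carbon is drawn as `C[B:9](C)[C@H:4]1[CH:3]=[CH:8][CH:6]=[C:5]1c1ccc(Br)cc1>>C[B:9](C)[C@@:5]1(c2ccc(Br)cc2)[CH:4]=[CH:3][CH:8]=[CH:6]1`. Here B9-C5 forms and B9-C4 breaks, C4-C3 rises to a double bond, C6-C8 rises to a double bond, C5-C6 drops to a single bond and C8-C3 drops to a single bond. The product `C[B:9](C)[C:5]1(c2ccc(Br)cc2)[CH:4]=[CH:3][CH:8]=[CH:6]1` carries both boron and the bromophenyl group on C5, now a saturated carbon.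

The forecaster pictured boron bridging the old and the new carbon while the ring double bonds moved by one position. It thought that only hydrogens would lie near the methyl groups on boron in a bridge between C4 and C3. It reasoned that a bridge between C4 and C5 would press boron and its methyl groups against the aryl ring. The forecaster assumed that the aryl ring would have to twist out of the plane of the diene. It reasoned that the aryl group would stabilise electron density developing at C3 through the diene. The forecaster reasoned that the shift onto C5 would cut the aryl ring out of conjugation. It expected that the transition state on that path would already pay part of that loss. The forecaster expected that the shift away from the group would have the lower barrier, and it guessed a size for the gap between the two barriers.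

The level is ωB97M-V/def2-TZVP//B3LYP-D3(BJ)/def2-SVP in the gas phase and the energies are given in electronic energy, unless something else is named; a barrier is counted from the reactant at its lowest located minimum. On the order of the two paths, the blind forecast that the shift away from the group path would have the lower barrier holds: the barrier in electronic energy above the reactant at its lowest located minimum at ωB97M-V/def2-TZVP//B3LYP-D3(BJ)/def2-SVP in the gas phase on the shift away from the group path, 3.8 kcal/mol, is lower than that on the shift onto the substituted carbon path, 7.5 kcal/mol. The blind forecast of 3.0 kcal/mol for the gap by which the shift away from the group path would lie below the other, both barriers taken in electronic energy above the reactant at its lowest located minimum at ωB97M-V/def2-TZVP//B3LYP-D3(BJ)/def2-SVP in the gas phase, came out 0.7 kcal/mol too small, which counts as a hit.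

Set side by side, the barrier in electronic energy above the reactant at its lowest located minimum at ωB97M-V/def2-TZVP//B3LYP-D3(BJ)/def2-SVP in the gas phase of the shift onto the substituted carbon path lies 3.7 kcal/mol above that of the shift away from the group path. The shift away from the group path is favoured over the shift onto the substituted carbon path, of the paths computed. With the energies taken at the level of the geometries, the barrier in electronic energy above the reactant at its lowest located minimum at B3LYP-D3(BJ)/def2-SVP in the gas phase on the shift onto the substituted carbon path, 9.7 kcal/mol, is higher than that on the shift away from the group path, 4.8 kcal/mol. For the two products, the reaction energy in electronic energy between the separate, relaxed molecules of the two sides at ωB97M-V/def2-TZVP//B3LYP-D3(BJ)/def2-SVP in the gas phase on the shift onto the substituted carbon path, 5.8 kcal/mol, is higher than that on the shift away from the group path, 1.5 kcal/mol.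

The two saddle points remain to be described. The charges are IAO charges and the bond orders are of Wiberg's kind, in the IAO basis, at B3LYP-D3(BJ)/def2-SVP. The optimised saddle point of the one path shows 1.76 Å for B9-C3 and 1.81 Å for B9-C4 at the transition state of the shift away from the group path. The transition state of the shift away from the group path is central. Its rival shows 1.76 Å for B9-C5 and 1.87 Å for B9-C4 at the transition state of the shift onto the substituted carbon path. The transition state of the shift onto the substituted carbon path is late. For boron and the carbon it leaves, the two paths are about the same in the charge on B9 and the charge on C4, all at the transition state.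

Does the B9-C4 distance at the transition state go along with the barrier here?

In this pair the lower barrier in electronic energy above the reactant at its lowest located minimum at ωB97M-V/def2-TZVP//B3LYP-D3(BJ)/def2-SVP in the gas phase goes with the shorter B9-C4 distance at the transition state.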